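`C/[N:2]=[C:6](\C(F)(F)F)[O:7][c:3]1ccc(-c2ccco2)cc1`

Two bonds at the ring carbon C3 have to change: C3-N2 has to be made and C3-O7 has to be broken. The step as drawn is `C/[N:2]=[C:6](\C(F)(F)F)[O:7][c:3]1ccc(-c2ccco2)cc1>>C[N:2]([C:6](C(F)(F)F)=[O:7])[c:3]1ccc(-c2ccco2)cc1`. The step drawn here, read from left to right, is a Chapman rearrangement.

On the left, C3 belongs to a benzene ring and is joined to O7. O7 is joined to C6, and C6 carries the trifluoromethyl group and stands double-bonded to N2. N2 bears the methyl group. The furan ring sits on the benzene ring, para to C3. On the right, N2 holds three partners: the methyl group, C3 and C6. O7 is now bonded to C6 alone, as a carbonyl oxygen. The benzene ring has therefore passed from O7 to N2, inside one molecule, and neither side of the drawing shows a formal charge.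

Two further changes can be read from the drawing. O7-C6 rises to a double bond, and C6-N2 drops to a single bond. The furan ring, the methyl group and the trifluoromethyl group keep their bonds as drawn.

To follow this along the path, two conventions are needed. Energies are given in electronic energy at B3LYP-D3(BJ)/def2-SVP in the gas phase, unless something else is named, and a barrier is counted from the minimum at the reactant end of the path. Further, charges are IAO charges and bond orders are Wiberg bond orders in the IAO basis.

Seen from C3, the atoms to watch are N2 and O7. What lengths and bond orders do C3-N2 and C3-O7 have at a point on the climb? At 23% of the stretch of the path in which the bonds change the electronic energy at B3LYP-D3(BJ)/def2-SVP in the gas phase is 34.2 kcal/mol above the minimum at the reactant end of the path, with C3-N2 at 2.08 Å (bond order 0.18), C3-O7 at 1.59 Å (0.78).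

Where does the transition state lie? The transition state lies at 44% of the stretch of the path in which the bonds change, and judged by how far the bond changes have come, the transition state is central.

How high does that transition state stand? The calculation finds a barrier in electronic energy above the minimum at the reactant end of the path at B3LYP-D3(BJ)/def2-SVP in the gas phase that comes to 43.6 kcal/mol. Beside it stands a barrier in electronic energy above the minimum at the reactant end of the path at ωB97M-V/def2-TZVP//B3LYP-D3(BJ)/def2-SVP in the gas phase that comes to 45.0 kcal/mol. The path runs in one stage.

Beyond the transition state, what lengths and bond orders do C3-N2 and C3-O7 have? At 74% of the stretch of the path in which the bonds change the electronic energy at B3LYP-D3(BJ)/def2-SVP in the gas phase is 23.7 kcal/mol above the minimum at the reactant end of the path, with C3-N2 at 1.66 Å (bond order 0.83), C3-O7 at 2.08 Å (0.12). The point at 74% of that stretch is not the path's end: its energy stands 43.7 kcal/mol above the minimum at the product end of the path. The step has a reaction energy of -20.0 kcal/mol in electronic energy between the minima at the two ends of the path at B3LYP-D3(BJ)/def2-SVP in the gas phase.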